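What can anyone know before a calculation has been run? The forecaster saw the structures, the bonds that change, the level and the medium, and it saw no number at all. It had no energy, no length and no picture of the top of the path. The step as drawn is `O=[C:9]1[CH2:3][C:5](c2cccnc2)=[C:7](C(F)(F)F)[CH2:4][O:6]1>>O=[C:9]=[O:6].FC(F)(F)[C:7]([C:5](c1cccnc1)=[CH2:3])=[CH2:4]`. The step drawn here, read from left to right, is a retro-hetero-Diels-Alder loss of carbon dioxide from a 3,6-dihydro-2-pyranone to a diene.

What can be read off the drawing is this. The ring of the reactant has six atoms: C9, C3, C5, C7, C4 and O6. C9 carries the carbonyl oxygen, C5 carries the pyridyl group and C7 carries the trifluoromethyl group. Two bonds break, C3-C9 and C4-O6. As drawn, C5-C7 drops to a single bond. C3-C5 and C7-C4 each rise to a double bond, and O6-C9 rises to a double bond in the carbon dioxide.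

That leaves three things to be known: how long each breaking bond is at the transition state, how high the barrier is, and where on the path the transition state stands. The drawing settles none of them, so each needs an argument or a number.

The forecaster judged the allylic ester bond C4-O6 to be weaker and more polarizable than C3-C9. It reasoned that oxygen could carry partial negative charge as that bond stretched. It expected both bonds to be stretched beyond their resting lengths, with the carbon-oxygen bond the shorter of the two. The pyridyl group on C5 was thought to lower the barrier slightly through conjugation with the emerging diene. The trifluoromethyl group on C7 was thought to weaken the neighbouring carbon-oxygen bond. The forecaster concluded that these effects should roughly cancel, which would leave the barrier unmoved by either group, but this reasoning is mistaken, since both effects as described would lower the barrier. The forecaster argued that the products should lie only slightly downhill in electronic energy, so the transition state should be central.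

Now the calculation. What motion carries the molecule across the top? The optimised transition state has a single imaginary frequency of 497i cm-1. Of the stretching of the two breaking bonds in the imaginary mode, C3-C9 makes up 59%.

How long is the carbon-carbon bond by then? In the calculation the path runs from C3-C9 measuring 1.52 Å at the reactant end of the path to C3-C9 measuring 1.76 Å at the transition state. The forecast of 2.25 Å for C3-C9 came out 0.49 Å too long.

And the bond to oxygen? This one runs from C4-O6 measuring 1.43 Å at the reactant end of the path to C4-O6 measuring 2.19 Å at the transition state. The forecast of 2.05 Å for C4-O6 came out 0.14 Å too short, which counts as a hit. The guess that the carbon-oxygen bond would be the shorter of the two at the transition state did not hold.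

What does it cost to get there, and what does the whole step cost? Unless something else is named, an energy here is an electronic energy at ωB97M-V/def2-TZVP on geometries from B3LYP-D3(BJ)/def2-SVP in the gas phase, and a barrier is counted from the reactant at its lowest located minimum. For the step as a whole the calculation has a reaction energy in electronic energy between the separate, relaxed molecules of the two sides at ωB97M-V/def2-TZVP//B3LYP-D3(BJ)/def2-SVP in the gas phase that comes to 0.8 kcal/mol. The climb to the top appears as a 44.0 kcal/mol barrier in electronic energy above the reactant at its lowest located minimum at ωB97M-V/def2-TZVP//B3LYP-D3(BJ)/def2-SVP in the gas phase. The blind forecast of 35.0 kcal/mol for the barrier in electronic energy above the reactant at its lowest located minimum at ωB97M-V/def2-TZVP//B3LYP-D3(BJ)/def2-SVP in the gas phase came out 9.0 kcal/mol too low.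

Lengths and energies still leave open where the top stands, and that needs a measure of each bond's change. By bond order is meant the Wiberg bond order in the IAO basis, by charge the IAO charge, at B3LYP-D3(BJ)/def2-SVP. The bond order of C4-O6 at the transition state, 0.27, is smaller than that of C3-C9, 0.62. Along the carbons of the coming diene the transition state carries C3-C5 with a bond order of 1.27 at the transition state, C7-C4 with a bond order of 1.51 and C5-C7 with a bond order of 1.30. The unit that leaves has O6-C9 with a bond order of 1.52.

Does the path pause anywhere on the way? The path runs in one stage. And how do the two breaking bonds compare? C3-C9 stands at 36% of its change in bond order at the transition state, and C4-O6 stands at 71% of its change in bond order. The structure has a synchronicity of 0.67 at the transition state. The two breaking bonds have made 53% of their change in bond order on average at the transition state. The blind forecast that the transition state would be central holds: this is a central transition state.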